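`O=[C:9]([N:4]=[N+:3]=[N-:8])[C:7](F)(F)F>>[N:8]#[N:3].O=[C:9]=[N:4][C:7](F)(F)F`

`CO[CH:7](OC)[C:9](=O)[N:4]=[N+:3]=[N-:8]>>CO[CH:7](OC)[N:4]=[C:9]=O.[N:3]#[N:8]`

Read from left to right, both reactions drawn here are of one class: each is a Curtius rearrangement.

What stays the same in the trifluoromethyl member and the dimethoxymethyl member is the reacting core of an acyl azide: the carbonyl carbon C9 carries its oxygen and an azide chain, in which N4 is bonded to C9, N3 is the central nitrogen with a formal positive charge, and N8 is the terminal nitrogen with a formal negative charge. The remaining neighbour of C9 is C7. In each reaction C7-N4 forms, while C7-C9 and N4-N3 break. In the same step, C9-N4 rises to a double bond and N3-N8 rises to a triple bond. The one group that is changed is the group on C9, attached through C7: the trifluoromethyl member has three fluorine atoms on C7, and the dimethoxymethyl member has two methoxy groups and a hydrogen there. This group stands directly on the reacting atoms, with C7 exchanging one bonding partner for another. The products of each reaction are dinitrogen, made up of N3 and N8, and an isocyanate, in which N4 links C7 to C9 and C9 keeps its oxygen.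

No structure is optimised anew in the solvent model: the geometries are the gas-phase ones; every barrier below is an electronic energy at B3LYP-D3(BJ)/def2-SVP; a gap is called only where it is larger than 1.0 kcal/mol; the two barriers have the same kind of zero: the reactant at its lowest located minimum.

In the gas phase the calculation gives 41.0 kcal/mol for the trifluoromethyl member and 33.9 kcal/mol for the dimethoxymethyl member; the dimethoxymethyl member's is the lower by 7.1 kcal/mol.

The trifluoromethyl member comes to a barrier of 41.0 kcal/mol in a conductor-like polarizable continuum model of toluene, the dimethoxymethyl member to one of 33.7 kcal/mol, a gap of 7.3 kcal/mol with the dimethoxymethyl member as the lower.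

The barriers move by 0.0 kcal/mol for the trifluoromethyl member and by -0.2 kcal/mol for the dimethoxymethyl member between the gas phase and the conductor-like model of toluene; with its sign, as the dimethoxymethyl member's barrier less the trifluoromethyl member's, the gap reads -7.1 kcal/mol and then -7.3 kcal/mol: a move of 0.2 kcal/mol.

For the 238 pairs counted in this class, which 183 reactions make up, a barrier's move has a median size of 0.8 kcal/mol, a gap's move one of 0.1 kcal/mol, and eight of ten gaps move by no more than 0.3 kcal/mol; 100 of the pairs have a gap that is called in the gas phase: in the conductor-like model of toluene the order is kept in 91 of these, turned round in none and too close to call in 9; the class's count takes in this pair too.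

As for a further pair of this class, take the gap in the gas phase as the estimate of the gap in the conductor-like model of toluene, usually to within 0.3 kcal/mol; a barrier by itself moves by 0.8 kcal/mol in the median, at least twice as far as a gap (0.1 kcal/mol); these numbers leave aside how near the continuum model comes to the truth.

This pair's own move of the gap, 0.2 kcal/mol, lies within the 0.3 kcal/mol that covers eight cases of ten; the pair's order holds: the dimethoxymethyl member has the lower barrier in the gas phase and in the conductor-like model of toluene.

How often such an estimate holds was counted on some computed cases of the class; for further cases it may hold less often.

Outside that comparison, on the same geometries, the more reliable ωB97M-V/def2-TZVP gives gas-phase barriers of 32.3 kcal/mol for the trifluoromethyl member and 29.9 kcal/mol for the dimethoxymethyl member.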